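`CC(C)[S@@:1](=O)[O:3][CH2:6][CH:5]=[C:2](C)C>>CC(C)[S:1](=O)([C:2](C)(C)[CH:5]=[CH2:6])=[O:3]`

`C[C:2](C)=[CH:5][CH2:6][O:3][S@:1](=O)C1CC1>>C[C:2](C)([CH:5]=[CH2:6])[S:1](=O)(C1CC1)=[O:3]`

Taken from left to right as drawn, the one reaction is a [2,3] rearrangement of an allyl sulfinate to an allyl sulfone and so is the other.

The isopropyl member and the cyclopropyl member share one reacting chain of atoms: S1, O3, C6, C5 and C2. On the left-hand side of each stands the sulfinate: S1 carries a terminal oxygen and is bonded to O3, O3 to the methylene carbon C6, C6 to C5, and C5 to C2, the carbon with two methyl groups. On the right-hand side stands the sulfone: S1 carries two terminal oxygens, one of them O3, and is bonded to C2, which bears a vinyl unit made of C5 and C6. C2-S1 is a new bond, and C6-O3 breaks. C5-C6 rises to a double bond, C2-C5 drops to a single bond, and O3-S1 rises to a double bond. The one group changed is the group on S1: an isopropyl group in the isopropyl member, a cyclopropyl group in the cyclopropyl member. It stands on S1 on both sides, directly on an atom whose bonds change. Its attached carbon is next to S1 and two bonds from O3; C5 and C6 lie further off.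

A difference of 1.0 kcal/mol or less is too close to call; above that, the lower reaction energy is the more negative or less positive one; one definition serves both members: right-hand side less left-hand side, taken between the reactant and the product, each at its lowest located minimum; neither the kind of energy nor the medium changes: each number is an electronic reaction energy in the gas phase; the structures of reactants and products were optimised once, at B3LYP-D3(BJ)/def2-SVP, and both levels use them.

At B3LYP-D3(BJ)/def2-SVP the reaction energy of the isopropyl member is 4.5 kcal/mol and that of the cyclopropyl member 1.3 kcal/mol: the cyclopropyl member is lower in reaction energy by 3.2 kcal/mol.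

At ωB97M-V/def2-TZVP, -8.7 kcal/mol is computed as the reaction energy of the isopropyl member, -12.0 kcal/mol as that of the cyclopropyl member; the two differ by 3.3 kcal/mol, with the cyclopropyl member the lower.

Run the cyclopropyl member's reaction forwards and the isopropyl member's backwards, on paper: the energy of that exchange is the cyclopropyl member's reaction energy less the isopropyl member's.

The shifts from B3LYP-D3(BJ)/def2-SVP to ωB97M-V/def2-TZVP are -13.2 kcal/mol (the isopropyl member) and -13.3 kcal/mol (the cyclopropyl member); with its sign, the difference is -3.2 kcal/mol before and -3.3 kcal/mol after the change, 0.1 kcal/mol apart.

Within the class (97 counted pairs from 65 reactions), this change of level shifts a reaction energy by 14.2 kcal/mol and the difference within a pair by 0.3 kcal/mol, median sizes; in eight pairs out of ten the difference changes by at most 0.6 kcal/mol; 62 pairs can be ranked at B3LYP-D3(BJ)/def2-SVP, and at ωB97M-V/def2-TZVP the ranking is unchanged in 54, reversed in none and lost, as too close, in 8; this pair is part of that count.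

If a further pair from the class is to be judged, carry the difference at B3LYP-D3(BJ)/def2-SVP over unchanged; eight times out of ten the difference at ωB97M-V/def2-TZVP lies within 0.6 kcal/mol of that; the lower member stays the lower in 54 of 62 pairs that can be ranked; single reaction energies are shifted at least twice as much, 14.2 kcal/mol against 0.3 kcal/mol in the median; the counts compare one setting with the other and give no verdict on either level.

The rule, applied to this pair, misses by 0.1 kcal/mol, within the 0.6 kcal/mol allowed; the cyclopropyl member stays the lower member, at B3LYP-D3(BJ)/def2-SVP and at ωB97M-V/def2-TZVP.

How often such an estimate holds was counted on some computed cases of the class; for further cases it may hold less often.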